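`[H]/[N:7]=[C:9](/C)N.N[CH:5]=[O:8]`

The ring of atoms in which the bonds change has four members at the saddle point, N7, C5, O8 and C9, and this is the reaction that puts them there: `[H]/[N:7]=[C:9](/C)N.N[CH:5]=[O:8]>>C[C:9]1(N)[O:8][CH:5](N)[NH:7]1`. What changes in this step is this: a carbon-nitrogen bond forms, a carbon-oxygen bond forms, a carbon-nitrogen double bond becomes a single bond and a carbon-oxygen double bond becomes a single bond; the class of this step holds steps that start from two molecules, taken from a public data set and computed anew, that share one pattern of such changes with it. The sorting looks at the changing bonds and at which of them share an atom, at nothing beyond in the molecules; the members hold up to 9 non-hydrogen atoms.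

Now the two molecules, one at a time. One of them, `[H]/[N:7]=[C:9](/C)N`, is acetamidine: C9 carries a methyl group and an amino group and is double-bonded to N7, and N7 carries a single hydrogen. The other, `N[CH:5]=[O:8]`, is formamide: C5 carries an amino group and a hydrogen and is double-bonded to O8, and O8 carries nothing further. Each of the two new bonds joins an atom of one molecule to an atom of the other. N7-C5 forms, and C9-O8 forms. Within the molecules, C5-O8 drops to a single bond, and C9-N7 drops to a single bond. The product, `C[C:9]1(N)[O:8][CH:5](N)[NH:7]1`, is one molecule with a new four-membered ring of two carbons, one oxygen and one nitrogen, the oxygen standing across the ring from the nitrogen. C9 now bears its methyl and amino groups on a ring carbon with four single bonds, C5 bears its amino group and hydrogen in the same way, and N7 bears its hydrogen between the two ring carbons.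

In this class two molecules meet at the saddle point; level, geometries and harmonic frequencies: B3LYP-D3(BJ)/def2-SVP, gas phase; both barriers count from the separated molecules. Zero-point energy is what a molecule's vibrations keep at absolute zero; a barrier takes in its change from starting point to saddle point. This step has an electronic barrier of 35.5 kcal/mol; with zero-point energy it stands at 37.5 kcal/mol: a correction of +2.0 kcal/mol. Four in five of 46 counted steps of the class show a correction from +0.9 kcal/mol to +2.3 kcal/mol, median +1.6 kcal/mol; this step's correction lies inside that range. To estimate a further step of this class, add 1.6 kcal/mol to its electronic barrier and expect to be within 0.7 kcal/mol, as for at least four in five counted steps. This step's own sum, 37.1 kcal/mol, misses the computed 37.5 kcal/mol by 0.4 kcal/mol: inside the margin.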